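Look at the groups on the reacting atoms in this reaction: `[BH3-:6][NH3+:7].C/[CH:4]=[N:2]/c1ccc(Cl)cc1>>[BH2:6][NH2:7].C[CH2:4][NH:2]c1ccc(Cl)cc1`. As drawn, from left to right, this step is a transfer of two hydrogens from an amine borane to an imine. What sits on the imine carbon, C4? You find a methyl group, one hydrogen and a double bond to N2. And on N2? You find a phenyl ring carrying chlorine at the ring carbon opposite N2. Now turn to the amine borane. B6 carries three hydrogens and a formal negative charge, N7 carries three hydrogens and a formal positive charge, and the two atoms are bonded to each other. Which hydrogens take part? You need H6 on boron and H7 on nitrogen. H6 passes from B6 to C4: B6-H6 breaks and H6-C4 forms. H7 passes from N7 to N2: H7-N7 breaks and H7-N2 forms. C4-N2 drops to a single bond. What do you have on the right? N2 now bears the former H7, an ethyl group and the ring, while B6 and N7 each bear two hydrogens, with the formal charges gone. A solvent model enters by single points alone, on the geometries optimised in the gas phase; barriers are told in electronic energy, at B3LYP-D3(BJ)/def2-SVP; a barrier is counted from the separated molecules. The barrier of this step is 3.1 kcal/mol in the gas phase, 8.2 kcal/mol in a conductor-like polarizable continuum model of toluene: a change of +5.1 kcal/mol. Across the 117 steps counted in this class, this change of medium moves the barrier by +5.2 kcal/mol in the median; +3.7 kcal/mol to +6.1 kcal/mol covers eight of ten steps; this step, itself counted, lies within that span. Should a further step of the class come up, the barrier in the gas phase plus 5.2 kcal/mol serves as the estimate of the one in the conductor-like model of toluene; the margin on that is 1.5 kcal/mol, the farthest that the span runs from its median; the margin is on the shift alone, not on how true the continuum model is. This step's barrier by the rule is 3.1 kcal/mol plus 5.2 kcal/mol, which is 8.3 kcal/mol, beside 8.2 kcal/mol computed in the conductor-like model of toluene; the gap, 0.1 kcal/mol, lies inside the margin; had nothing been added, 5.1 kcal/mol would lie between the two. B3LYP-D3(BJ)/def2-SVP puts this step's gas-phase barrier too low: on the same geometries ωB97M-V/def2-TZVP gives 11.3 kcal/mol.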